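We put the molecule on the board: `O=c1[nH]c2cc(C(F)(F)F)[c:5]([NH:7][C:2]([c:3]3cccc[c:8]3C(O)=[O:1])=[O:4])cc2c(=O)n1O`. We begin at the far end, at the ring that holds two carbonyl groups, a ring nitrogen with its hydrogen, and a ring nitrogen with a hydroxy group. A benzene ring shares an edge with it and carries a trifluoromethyl group. Beside that group stands C5, and from C5 we step out to N7, which holds H7 and the carbonyl carbon C2. C2 carries O4 and then C3, a member of a second benzene ring. On the neighbouring ring carbon, C8, sits a carboxylic acid, and O1 is its carbonyl oxygen.

What happens here is a turn around the carbon-nitrogen bond in an N-aryl amide. The carbon end of C2-N7 holds O4 and C3; the nitrogen end holds H7 and C5. The origin of the energies and geometries is OrbMol v2, which is a neural network potential. The drawing leaves us with questions. Does C2-N7 stretch as its partners swing? Does N7 stay in one plane with its three neighbours, or does it pucker on the way over? Can the acid at C8 reach H7? Do the two aryl rings stand still while the amide turns? What does the crossing cost, and do the two ends lie level?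

The potential was fitted to ωB97M-V in def2-TZVPD. We follow the path in order, starting with the groups around the amide. Before the turn C5 stands on the side of O4, and after the turn H7 does. Before the turn the torsion angle O4-C2-N7-H7 is about 180°, at the saddle point 74°, after the turn about 10°. The dihedral angle O4-C2-N7-C5 moves from about 15° before the turn to -66° in the transition state and to about 170° after the turn. At the transition state both groups on N7 lean toward O4, one on each face of the carbonyl plane.

Now we read the bonds at the amide carbon. C2-N7 is 1.38 Å before the turn, 1.45 Å in the transition state and 1.38 Å after the turn. C2-C3 comes to 1.50 Å at the saddle point, against 1.51 Å before the turn and 1.51 Å after the turn. We move our pen to the nitrogen. Before the turn the sum of the three bond angles at N7 is 358°, at the saddle point about 345°, after the turn 357°. Next we look across to the acid. The contact H7···O1 moves from 3.0 Å before the turn to 2.3 Å at the saddle point and to 3.4 Å after the turn. The aryl rings come last among the shapes. Before the turn the twist about C3-C2 (zero when flat) is about 60°, at the transition state about 45°, after the turn about 65°. A turn about N7-C5 comes with the motion.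

We turn to the energies. Gas-phase electronic energy is meant, measured from the first minimum. The path crosses a saddle point 12.5 kcal/mol above the start. One initial conformer lies behind the barrier. End minus start comes to 0.5 kcal/mol, and the two count as level. We end with the other route over. Just one of the two paths over the top was computed.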